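What could the forecaster see, and what was hidden from it? It saw the two drawn structures, the list of bonds that change, and the question put to it. It saw no energy, no length and no bond order from any calculation.

The reactant is `CC[C@H]1C[CH2:4][CH2:1][O:7]1`, a five-membered ring of four carbons and one oxygen with an ethyl group on the ring carbon next to O7. With labels on the reacting atoms it is `CC[C@H]1C[CH2:4][CH2:1][O:7]1`. The product is `CCC(C[CH3:4])[O+:7]=[CH-:1]`, an open chain. Reading one against the other, the ring bond C4-C1 breaks. C1-H1 breaks as well, and C4-H1 forms, so C4 ends as a methyl group. C1 keeps one hydrogen and its bond to O7, drawn with a negative formal charge on C1 and a positive one on O7. The three atoms C1, C4 and H1 make up the ring of reacting atoms at the transition state.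

What did the forecaster make of this? The forecaster reasoned that a saturated ring would be traded for an electron-deficient carbon held up only by its oxygen neighbour. It expected the step to be strongly uphill, and it expected a transition state that would look like the product. The forecaster pictured H1 as already pulled away from C1 beyond a normal bond, and it pictured the new bond to C4 as already short. It reasoned that the ring bond should be almost gone at the top, so that the barrier should be very large.

What has to be known to test this? To begin with, whether there is anything between the two ends. The calculation says that the path runs in one stage. The saddle point has a single imaginary frequency of 1051i cm-1. Which stretch carries that motion? In the calculation C4-H1 makes up 70% of the stretching of the three forming and breaking bonds in the imaginary mode, while C1-H1 makes up 28% of the stretching of the three forming and breaking bonds in the imaginary mode.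

Next, where do the atoms stand at the top? The starting geometry has C1-H1 at 1.10 Å at the reactant end of the path and C4-C1 at 1.55 Å. The saddle point found by the calculation has lengths of 1.36 Å for C4-H1 and 1.27 Å for C1-H1 and 2.23 Å for C4-C1 at the transition state.

Lengths alone do not say how far a bond has changed, and a convention is needed for that: charges are IAO charges and bond orders are Wiberg bond orders in the IAO basis. By this measure the calculation gives a C4-H1 bond order of 0.40 at the transition state, a C1-H1 bond order of 0.54 and a C4-C1 bond order of 0.49. In bond order, then, more of the ring bond remains at the top than the forecaster expected. The bond to oxygen has to be asked about too, and the calculation gives a C1-O7 bond order of 1.20. As an overall figure, on average the three forming and breaking bonds stand at 45% of their change in bond order. How evenly do the bonds change? The calculation gives a synchronicity of 0.94 at the transition state.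

Does charge collect on the carbon that gives up H1? The calculation puts -0.04 e on C1 at the reactant end of the path and -0.18 e on C1 at the transition state.

Only now does the height matter, and it needs a convention of its own: barriers are counted from the minimum at the reactant end of the path; unless something else is named they are given in electronic energy, in the gas phase, at B3LYP-D3(BJ)/def2-SVP. How far apart do the two ends lie? The calculation gives a reaction energy of 63.9 kcal/mol in electronic energy between the minima at the two ends of the path at B3LYP-D3(BJ)/def2-SVP in the gas phase. Does the height of the top depend on the method? The calculation finds that on this one geometry the barrier in electronic energy above the minimum at the reactant end of the path in the gas phase comes to 84.0 kcal/mol at M06-2X/def2-TZVP, 83.7 kcal/mol at ωB97M-V/def2-TZVP and 80.8 kcal/mol at B3LYP-D3(BJ)/def2-SVP.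

Now the guesses, one at a time. On the bond that forms: the blind forecast of 1.30 Å for C4-H1 at the transition state came out 0.06 Å too short, which counts as a hit. On the bond from which H1 departs: the forecast of 1.45 Å for C1-H1 came out 0.18 Å too long. On the place of the saddle point along the path: the blind forecast that the transition state would be late does not hold: the saddle point is central. On the height: the blind forecast of 82.0 kcal/mol for the barrier in electronic energy above the minimum at the reactant end of the path at B3LYP-D3(BJ)/def2-SVP in the gas phase came out 1.2 kcal/mol too high, which counts as a hit.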